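A: On seeing `C=[C:7]([OH:3])[NH:6][C:5](=C)O`, the forecaster thought of a four-centre fragmentation. It pictured the hydroxyl oxygen being handed from one enol carbon to the other inside a small ring.

B: What do the drawn structures alone say?

A: N6 is bonded to both C7 and C5, and O3 is the hydroxyl oxygen on C7. C5 carries a hydroxyl group of its own and a methylene end. The products are `C=[C:5](O)[OH:3]` and `C=[C:7]=[NH:6]`. So C5-O3 forms, N6-C5 breaks and C7-O3 breaks. The reacting atoms O3, C7, N6 and C5 make a ring of four.

B: And how did the forecaster get from that ring to a barrier?

A: The forecaster reasoned that orbital alignment in a four-membered ring would be poor. It thought the breaking and forming sigma bonds would lie roughly parallel, so that such a step should be intrinsically expensive. The forecaster argued that the nitrogen lone pair might help by pushing density toward C7, but that this could not bring the cost down much. It expected a barrier on that scale.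

B: The geometry?

A: The forecaster expected both breaking bonds to be well stretched. It guessed that C7-O3 would be the longer of the two and that N6-C5 would be slightly shorter. The forecaster judged both products to be less stable than the reactant, and it guessed a central transition state.

B: Now the saddle point itself. What distances does the ring have?

A: The calculation gives 1.60 Å for C5-O3 and 1.95 Å for N6-C5 and 1.55 Å for C7-O3 at the transition state.

B: I would like bond orders as well. What is meant by them?

A: Here by bond order is meant the Wiberg bond order in the IAO basis, by charge the IAO charge, at B3LYP-D3(BJ)/def2-SVP on the data set's geometries. For the two breaking bonds the calculation gives this comparison: the bond order of C7-O3 at the transition state, 0.70, is larger than that of N6-C5, 0.39. The forming bond shows a bond order of 0.64 for C5-O3 at the transition state, and the fourth ring bond shows a bond order of 1.38 for N6-C7.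

B: How far has each come?

A: On each bond's share: C5-O3 has made 60% of its change in bond order, N6-C5 has made 65% of its change in bond order, and C7-O3 has made 33% of its change in bond order. On the average: the three forming and breaking bonds have made 52% of their change in bond order on average.

B: Then the energies. By which convention?

A: A word on that: what follows is electronic energy at B3LYP-D3/TZVP in the gas phase wherever nothing else is named, with each barrier counted from the reactant as the data set optimised it on its own. The energies are the RGD1 data set's own, at B3LYP-D3/TZVP; the set assigned the saddle point to this reaction with a trained classifier and reports no path followed from it at a DFT level; bond orders and charges are ours, at B3LYP-D3(BJ)/def2-SVP on the data set's geometries. For the forward step the calculation gives a barrier of 86.2 kcal/mol in electronic energy at B3LYP-D3/TZVP in the gas phase (above the reactant as the data set optimised it on its own).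

B: And between the two sides?

A: The calculation gives a reaction energy of 30.1 kcal/mol in electronic energy at B3LYP-D3/TZVP in the gas phase (between the molecules of the two sides, each as the data set optimised it on its own). For the way back it gives a reverse barrier of 56.1 kcal/mol in electronic energy at B3LYP-D3/TZVP in the gas phase (above the separate products, each as the data set optimised it on its own).

B: Take the guesses one at a time. The barrier?

A: On the barrier: the blind forecast of 50.0 kcal/mol for the barrier in electronic energy at B3LYP-D3/TZVP in the gas phase (above the reactant as the data set optimised it on its own) came out 36.2 kcal/mol too low.

B: The position of the transition state?

A: On the position: the blind forecast that the transition state would be central holds: the transition state is central.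

B: The carbon-nitrogen distance?

A: On that distance: the blind forecast of 1.88 Å for N6-C5 at the transition state came out 0.07 Å too short, which counts as a hit.

B: And the carbon-oxygen bond that breaks?

A: On that distance: the forecast of 1.98 Å for C7-O3 came out 0.43 Å too long.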